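The question is which bonds change, and between which labelled atoms, in `c1cc[c:8]([O:4]/[CH:9]=[N:3]/c2cccnc2)cc1>>c1cc[c:8]([N:3](c2cccnc2)[CH:9]=[O:4])cc1`. As drawn, from left to right, this step is a Chapman rearrangement. C8-N3 has to form and C8-O4 has to break. O4-C9 rises to a double bond and C9-N3 drops to a single bond. The reactant is an imidate of formic acid, a chain in which O4 links C8 to C9. C8 is a ring carbon of an unsubstituted phenyl group and carries no hydrogen. C9 carries one hydrogen and, in the reactant, a double bond to N3. N3 is bonded to C9 and to a pyridine ring, through a ring carbon separated from the ring nitrogen by one further carbon. O4 and N3 share C9 as their neighbour, and no bond joins them. C8 passes from O4 to N3. The product is a formamide. Its N3 bears three substituents: the phenyl ring through C8, the pyridine ring and C9. C9 is the formyl carbon, with O4 as its carbonyl oxygen, and O4 has no other bonded neighbour. Both structures are neutral isomers, with no formal charge on any atom. Every barrier here is an electronic energy at B3LYP-D3(BJ)/def2-SVP; as its zero a barrier has the reactant at its lowest located minimum; the structures are the gas-phase ones throughout, and a solvent model is laid on them in single-point calculations. In the gas phase this step's barrier is 45.0 kcal/mol; in a conductor-like polarizable continuum model of toluene it is 43.8 kcal/mol: a change of -1.2 kcal/mol. With 151 steps of this class counted, this change of medium moves the barrier by -1.1 kcal/mol in the median; -1.9 kcal/mol to -0.6 kcal/mol covers eight of ten steps; this step, itself counted, lies within that span. When a further step of the class is taken up, the barrier in the conductor-like model of toluene is estimated as the one in the gas phase less 1.1 kcal/mol; that estimate has a margin of 0.8 kcal/mol, the span's greatest distance from the median; the margin is on the shift alone, not on how true the continuum model is; with 0.8 kcal/mol of margin on 1.1 kcal/mol, eight cases of ten share the sign of the shift, while its size runs from -1.9 kcal/mol to -0.6 kcal/mol. For the step at hand, 45.0 kcal/mol less 1.1 kcal/mol gives 43.9 kcal/mol; computed in the conductor-like model of toluene, the barrier is 43.8 kcal/mol; the two lie 0.1 kcal/mol apart, inside the margin; had nothing been taken off, 1.2 kcal/mol would lie between the two.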